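The question is which bonds each of the four computed paths changes when `[CH2:9]=[CH:5][C:7](=[CH2:4])Br` and `[O:6]=[CH:8]Cc1ncco1` combine into a six-membered ring, and what barrier each path shows.

All four paths share these two starting molecules and one plan of change. The carbonyl carbon C8 and the carbonyl oxygen O6 each take up a new bond to a terminal carbon of the diene, C4 or C9, and C8-O6 drops to a single bond. Inside the diene, C7 keeps its bromine, C7-C5 rises to a double bond, C4-C7 drops to a single bond and C5-C9 drops to a single bond. C8 keeps its side chain with the five-membered ring. On every path the reacting atoms form a ring of six atoms at the transition state.

The paths part over which end of the diene goes to which atom. The meta pair runs as `Br[C:7]([CH:5]=[CH2:9])=[CH2:4].c1coc(C[CH:8]=[O:6])n1>>Br[C:7]1=[CH:5][CH2:9][O:6][C@H:8](Cc2ncco2)[CH2:4]1`: C4-C8 forms and C9-O6 forms. The para pair runs as `Br[C:7]([CH:5]=[CH2:9])=[CH2:4].c1coc(C[CH:8]=[O:6])n1>>Br[C:7]1=[CH:5][CH2:9][C@H:8](Cc2ncco2)[O:6][CH2:4]1`: C9-C8 forms and C4-O6 forms. Each pair has an exo and an endo member, and the two members of a pair make the same bonds and the same drawn product, going by different names.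

Throughout, charges are IAO charges and bond orders are Wiberg bond orders in the IAO basis, at B3LYP-D3(BJ)/def2-SVP. Three things are open. How far have the new bonds come at each transition state? What barrier does each path have? And how do the four transition states stand side by side?

Path by path, C4-C8 stands at 46% of its change in bond order at the transition state of the exo meta path, and C9-O6 stands at 35% of its change in bond order. For the para bonds, C9-C8 stands at 47% of its change in bond order at the transition state of the endo para path, and C4-O6 stands at 36% of its change in bond order. Back on the meta bonds, C4-C8 stands at 49% of its change in bond order at the transition state of the endo meta path, and C9-O6 stands at 35% of its change in bond order. The remaining path brings the para bonds again: C9-C8 stands at 46% of its change in bond order at the transition state of the exo para path, and C4-O6 stands at 37% of its change in bond order.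

Now the energies: what follows is electronic energy at ωB97M-V/def2-TZVP on geometries from B3LYP-D3(BJ)/def2-SVP in the gas phase, with each barrier counted from the separated molecules, wherever nothing else is named. Set side by side, in rising order of the barrier in electronic energy above the separated molecules at ωB97M-V/def2-TZVP//B3LYP-D3(BJ)/def2-SVP in the gas phase: the endo meta path, 21.1 kcal/mol; the exo meta path, 23.9 kcal/mol, and the exo para path, 24.5 kcal/mol, and the endo para path, 24.7 kcal/mol, about the same.

The two meta paths make the same bonds, and for them the endo meta path is favoured over the exo meta path, of the paths computed. In numbers, the barrier in electronic energy above the separated molecules at ωB97M-V/def2-TZVP//B3LYP-D3(BJ)/def2-SVP in the gas phase of the exo meta path lies 2.8 kcal/mol above that of the endo meta path. Across the fork, the barrier in electronic energy above the separated molecules at ωB97M-V/def2-TZVP//B3LYP-D3(BJ)/def2-SVP in the gas phase of the endo para path lies 3.6 kcal/mol above that of the endo meta path. The remaining pairing is this: the barrier in electronic energy above the separated molecules at ωB97M-V/def2-TZVP//B3LYP-D3(BJ)/def2-SVP in the gas phase of the endo meta path lies 3.4 kcal/mol below that of the exo para path. The series as a whole spans a range of 3.6 kcal/mol between the lowest and the highest value of the barrier in electronic energy above the separated molecules at ωB97M-V/def2-TZVP//B3LYP-D3(BJ)/def2-SVP in the gas phase in the series.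

Next, the place of the saddle points along the path: the transition state is central in all four paths. The oxygen that takes up a new bond comes next. The meta pair shows -0.43 e on O6 at the transition state of the exo meta path and -0.45 e on O6 at the transition state of the endo meta path. The para pair shows -0.44 e on O6 at the transition state of the endo para path and -0.44 e on O6 at the transition state of the exo para path. Its carbonyl carbon is the other atom to compare. The meta pair has 0.17 e on C8 at the transition state of the exo meta path and 0.18 e on C8 at the transition state of the endo meta path. The para pair has 0.17 e on C8 at the transition state of the endo para path and 0.16 e on C8 at the transition state of the exo para path.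

For the overall change from molecules to ring, in rising order of the reaction energy in electronic energy between the separate, relaxed molecules of the two sides at ωB97M-V/def2-TZVP//B3LYP-D3(BJ)/def2-SVP in the gas phase: the endo meta path, -30.3 kcal/mol, and the exo meta path, -30.3 kcal/mol, and the exo para path, -30.0 kcal/mol, and the endo para path, -29.4 kcal/mol, about the same.

Two further figures stand beside the barriers above. The calculation also has a barrier on the exo meta path of 18.5 kcal/mol in electronic energy above the separated molecules at B3LYP-D3(BJ)/def2-SVP in the gas phase. Next to it stands a barrier on the endo meta path of 15.5 kcal/mol in electronic energy above the separated molecules at B3LYP-D3(BJ)/def2-SVP in the gas phase.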